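The furan `N#C[c:8]1[cH:5][cH:6]o[cH:1]1` carries its cyano group on C8. C8 is bonded to C1, and C1 is joined through the ring oxygen to C6, whose other neighbour is C5. The partner `CC(=O)/[CH:3]=[CH:9]/Cl` has an acetyl group on C3 and a chlorine atom on C9, the two carbons of its double bond. C1 and C6 are the furan carbons that take up new bonds, and C3 and C9 are the carbons that supply them, so two pairings are open. In the para pairing, `N#C[c:8]1[cH:5][cH:6]o[cH:1]1.CC(=O)/[CH:3]=[CH:9]/Cl>>CC(=O)[C@H:3]1[C@@H:6]2O[C@@H:1]([C:8](C#N)=[CH:5]2)[C@@H:9]1Cl`, C6-C3 and C1-C9 form: the chlorine-bearing carbon ends up on the ring carbon next to the cyano-bearing C8. In the meta pairing, `N#C[c:8]1[cH:5][cH:6]o[cH:1]1.CC(=O)/[CH:3]=[CH:9]/Cl>>CC(=O)[C@H:3]1[C@@H:1]2O[C@@H:6]([CH:5]=[C:8]2C#N)[C@@H:9]1Cl`, C6-C9 and C1-C3 form, and the acetyl-bearing carbon takes that place. In every path C3-C9, C6-C5 and C8-C1 each drop to a single bond, and C5-C8 rises to a double bond. The ring oxygen stays as a bridge between C1 and C6. Each pairing comes in an endo and an exo form, so four paths lead to four products: `CC(=O)[C@@H]1[C@@H](Cl)[C@H]2O[C@@H]1C=C2C#N` (endo para), `CC(=O)[C@@H]1[C@@H](Cl)[C@@H]2O[C@H]1C=C2C#N` (exo para), `CC(=O)[C@@H]1[C@@H](Cl)[C@@H]2C=C(C#N)[C@H]1O2` (endo meta) and `CC(=O)[C@H]1[C@H](Cl)[C@@H]2C=C(C#N)[C@H]1O2` (exo meta). At each transition state the reacting atoms form a ring of six atoms, and the acetyl carbonyl group is s-cis to the reacting C3-C9 double bond.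

The bond orders are of Wiberg's kind, in the IAO basis and the charges are IAO charges, at B3LYP-D3(BJ)/def2-SVP. How long are the two new bonds on each path, which of them has come further, and how high is each barrier from the common zero?

Take the endo para path. Its optimised structure has 2.49 Å for C6-C3 and 1.87 Å for C1-C9 at the transition state of the endo para path. The level is ωB97M-V/def2-TZVP//B3LYP-D3(BJ)/def2-SVP in the gas phase and the energies are given in electronic energy, unless something else is named; a barrier is counted from the separated molecules. The calculation then comes to a barrier of 21.2 kcal/mol in electronic energy above the separated molecules at ωB97M-V/def2-TZVP//B3LYP-D3(BJ)/def2-SVP in the gas phase on the endo para path.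

The exo para path forms the same pair of bonds, and its optimised structure has 2.39 Å for C6-C3 and 1.94 Å for C1-C9 at the transition state of the exo para path. Its energy profile shows a barrier of 21.9 kcal/mol in electronic energy above the separated molecules at ωB97M-V/def2-TZVP//B3LYP-D3(BJ)/def2-SVP in the gas phase on the exo para path.

Now the meta pairing. The endo form has 1.95 Å for C6-C9 and 2.31 Å for C1-C3 at the transition state of the endo meta path. Its computed profile comes to a barrier of 20.5 kcal/mol in electronic energy above the separated molecules at ωB97M-V/def2-TZVP//B3LYP-D3(BJ)/def2-SVP in the gas phase on the endo meta path.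

The exo form has 2.03 Å for C6-C9 and 2.21 Å for C1-C3 at the transition state of the exo meta path. Its computed profile shows a barrier of 21.2 kcal/mol in electronic energy above the separated molecules at ωB97M-V/def2-TZVP//B3LYP-D3(BJ)/def2-SVP in the gas phase on the exo meta path.

What do these barriers say when set side by side? Within the meta pairing, the barrier in electronic energy above the separated molecules at ωB97M-V/def2-TZVP//B3LYP-D3(BJ)/def2-SVP in the gas phase of the exo meta path and that of the endo meta path lie 0.7 kcal/mol apart, which counts as about the same. The endo meta path and the exo meta path lie too close to name a winner. Within the para pairing, the barrier in electronic energy above the separated molecules at ωB97M-V/def2-TZVP//B3LYP-D3(BJ)/def2-SVP in the gas phase on the endo para path, 21.2 kcal/mol, and that on the exo para path, 21.9 kcal/mol, are about the same. Across the two pairings, going from the exo para path to the endo meta path lowers the barrier in electronic energy above the separated molecules at ωB97M-V/def2-TZVP//B3LYP-D3(BJ)/def2-SVP in the gas phase by 1.4 kcal/mol, from 21.9 kcal/mol to 20.5 kcal/mol. The series as a whole has a range of 1.4 kcal/mol between the lowest and the highest value of the barrier in electronic energy above the separated molecules at ωB97M-V/def2-TZVP//B3LYP-D3(BJ)/def2-SVP in the gas phase in the series.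

What do the four transition states share, and where do they part? In the calculation, the transition state is central in all four paths. On the para side, at the transition state of the endo para path, C1-C9 is further along than C6-C3, and C1-C9 is further along than C6-C3 at the transition state of the exo para path. On the meta side, C6-C9 at the transition state of the endo meta path, 1.95 Å, is shorter than C1-C3, 2.31 Å, and C6-C9 at the transition state of the exo meta path, 2.03 Å, is shorter than C1-C3, 2.21 Å.

What energy separates the two sides of each reaction? The relaxed products give, in rising order of the reaction energy in electronic energy between the separate, relaxed molecules of the two sides at ωB97M-V/def2-TZVP//B3LYP-D3(BJ)/def2-SVP in the gas phase: the endo para path, -13.5 kcal/mol, and the exo meta path, -13.4 kcal/mol, and the endo meta path, -13.3 kcal/mol, and the exo para path, -12.8 kcal/mol, about the same.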